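Which way round does `CC(C)=[N+]=[N-]` add across the double bond of `CC(C)=CC1CC1`?

Start with what the two possible paths share, and leave direction aside for a moment. Both set out from the same pair of molecules, and it helps to have their atoms labelled: `C[C:2](C)=[N+:5]=[N-:3]` and `C[C:9](C)=[CH:4]C1CC1`. In the molecule with the two nitrogens, C2 carries two methyl groups and is bonded to N5, and N5 is bonded to the terminal nitrogen N3. In the other molecule, the double bond joins C9, which carries two methyl groups, to C4, which carries one hydrogen and the cyclopropyl ring. Whichever way the two molecules meet, the new ring holds five atoms: C2, N5, N3, C4 and C9. Whichever way they meet, C2-N5 drops to a single bond and C4-C9 drops to a single bond. Two new bonds form on each path, one from C2 and one from N3.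

The fork is a matter of pairing. C2 can bond to either carbon of the double bond, and N3 then takes the other one. The methyl-bearing carbon at nitrogen path pairs C2 with C4 and N3 with C9: `C[C:2](C)=[N+:5]=[N-:3].C[C:9](C)=[CH:4]C1CC1>>C[C:2]1(C)[N:5]=[N:3][C:9](C)(C)[CH:4]1C1CC1`. Walk around the ring of `C[C:2]1(C)[N:5]=[N:3][C:9](C)(C)[CH:4]1C1CC1` from C2 and you pass C4 with its cyclopropyl ring, then C9 with its two methyl groups, then N3 and N5. The methyl-bearing carbon at carbon path pairs C2 with C9 and N3 with C4: `C[C:2](C)=[N+:5]=[N-:3].C[C:9](C)=[CH:4]C1CC1>>C[C:2]1(C)[N:5]=[N:3][C@@H:4](C2CC2)[C:9]1(C)C`. Walk around the ring of `C[C:2]1(C)[N:5]=[N:3][C@@H:4](C2CC2)[C:9]1(C)C` from C2 and you pass C9, then C4, then N3 and N5. Here the two carbons with methyl groups are bonded to each other, and the carbon with the cyclopropyl ring is bonded to nitrogen.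

That leaves three things open. How long are the forming bonds at each transition state? How high is each barrier? And what can be said about how the two transition states differ?

Take the paths in turn. On both, the reacting atoms form a ring of five atoms at the transition state. The optimised structure that pairs C2 with C4 has 2.32 Å for C2-C4 and 2.25 Å for N3-C9 at the transition state of the methyl-bearing carbon at nitrogen path. The rival pairing, at its own saddle point, shows 2.34 Å for C2-C9 and 2.21 Å for N3-C4 at the transition state of the methyl-bearing carbon at carbon path.

Now the energies. What follows is electronic energy at ωB97M-V/def2-TZVP on geometries from B3LYP-D3(BJ)/def2-SVP in the gas phase, with each barrier counted from the separated molecules, wherever nothing else is named. For the two barriers, from the methyl-bearing carbon at carbon path to the methyl-bearing carbon at nitrogen path the barrier in electronic energy above the separated molecules at ωB97M-V/def2-TZVP//B3LYP-D3(BJ)/def2-SVP in the gas phase goes down by 3.1 kcal/mol, from 17.9 kcal/mol to 14.8 kcal/mol. On that gap, the methyl-bearing carbon at nitrogen path is favoured over the methyl-bearing carbon at carbon path, of the paths computed.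

What can we say about the two saddle points themselves? A word on terms comes in here: bond orders are Wiberg bond orders in the IAO basis, at B3LYP-D3(BJ)/def2-SVP. Where does each saddle point stand along its path? In the calculation, the transition state is early in both paths. Do the two new bonds of a path keep pace with each other? C2-C4 and N3-C9 are about equally far along at the transition state of the methyl-bearing carbon at nitrogen path, and C2-C9 and N3-C4 are about equally far along at the transition state of the methyl-bearing carbon at carbon path. Set beside each other, the two paths are about the same in the mean share of their change in bond order that the two forming bonds have made and the synchronicity, all at the transition state.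

What stands apart in the drawings is the pairing of atoms, and with it the ring that each path closes. For these two products, the reaction energy in electronic energy between the separate, relaxed molecules of the two sides at ωB97M-V/def2-TZVP//B3LYP-D3(BJ)/def2-SVP in the gas phase on the methyl-bearing carbon at nitrogen path, -43.5 kcal/mol, is lower than that on the methyl-bearing carbon at carbon path, -40.3 kcal/mol. Finally, a second look at the two barriers: the barrier in electronic energy above the separated molecules at B3LYP-D3(BJ)/def2-SVP in the gas phase on the methyl-bearing carbon at nitrogen path, 11.8 kcal/mol, is lower than that on the methyl-bearing carbon at carbon path, 14.7 kcal/mol.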